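The bonds to be made and broken can be read off the labels in `C/[N:5]=[N+:8](\C)[N-:2]C(=O)C(F)(F)F.CC(=O)[C:4]#[CH:9]>>CC(=O)[C:4]1=[CH:9][N:5](C)[N:8](C)[N:2]1C(=O)C(F)(F)F`.

As drawn, from left to right, this step is a 1,3-dipolar cycloaddition of an azimine to an alkyne.

Take the azimine, `C/[N:5]=[N+:8](\C)[N-:2]C(=O)C(F)(F)F`, from one end of its chain. Its three nitrogens form an open chain in the sequence N5, N8, N2. N5 carries a methyl group and is joined by a double bond to N8. N8, the middle atom, carries the second methyl group and the formal positive charge. N2, at the other end, carries the formal negative charge and a trifluoroacetyl group, attached through its carbonyl carbon.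

The alkyne, `CC(=O)[C:4]#[CH:9]`, has its triple bond between C4 and C9. C9 is the open end of the alkyne and carries one hydrogen. C4 carries an acetyl group, whose carbonyl carbon is bonded directly to C4.

Two bonds form: N5-C9 joins the end of the chain that bears a methyl group to the alkyne carbon that bears hydrogen, and N2-C4 joins the end that bears the trifluoroacetyl group to the alkyne carbon that bears the acetyl group. The alkyne has different groups at its two carbons and the chain has different ends, and this drawing pairs N5 with C9 and N2 with C4. No bond breaks outright. N5-N8 drops to a single bond, and C9-C4 drops to a double bond. N8-N2 is drawn as a single bond on both sides of the arrow.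

The product, `CC(=O)[C:4]1=[CH:9][N:5](C)[N:8](C)[N:2]1C(=O)C(F)(F)F`, has a new five-membered ring and is neutral as drawn, with methyl groups on N5 and N8, the trifluoroacetyl group on N2, the acetyl group on C4 and hydrogen on C9.

The geometries come from B3LYP-D3(BJ)/def2-SVP; the barriers, electronic energies in the gas phase, count from the complex of the two partners. The two molecules first bind to a complex that lies 12.7 kcal/mol below them at B3LYP-D3(BJ)/def2-SVP; from the separated molecules the saddle point stands at 1.2 kcal/mol: the barriers here count from the complex, where the climb starts. The depth of the complex is no sharp number here: in a double-zeta basis close partners borrow each other's basis functions, and that lowers both the complex and the transition state by a few kcal/mol against the separated molecules. +1.9 kcal/mol: by so much this step's barrier moves from B3LYP-D3(BJ)/def2-SVP, 13.9 kcal/mol, to B3LYP-D3(BJ)/def2-TZVP, 15.8 kcal/mol. That move has a median of +2.2 kcal/mol in its class (304 steps computed alike) and runs from +1.6 kcal/mol to +2.8 kcal/mol in eight of ten: this step lies inside that span. A next step of this class computed alike: its barrier at B3LYP-D3(BJ)/def2-SVP plus the class's median, give or take 0.6 kcal/mol, is what to expect at B3LYP-D3(BJ)/def2-TZVP: it held in eight of ten or more of these steps. On this step itself 13.9 kcal/mol with the median added gives 16.1 kcal/mol, 0.3 kcal/mol from the 15.8 kcal/mol at B3LYP-D3(BJ)/def2-TZVP: within that allowance; without the median added the miss is 1.9 kcal/mol; this step is one of the 304 steps counted.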